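The bonds to be made and broken are read from the labels of the reaction as drawn: `O=c1o[c:8](-c2ccccc2)[cH:6][cH:9][cH:1]1.CC(=O)[C:7]#[CH:5]>>CC(=O)[C:7]1=[CH:5][C@@H:1]2C(=O)O[C@@:8]1(c1ccccc1)[CH:6]=[CH:9]2`. The step drawn here, read from left to right, is a Diels-Alder reaction of a 2-pyrone with an alkyne. C1-C5 and C8-C7 are the two bonds that form. Among the drawn bonds, none breaks outright, and the other changes are changes of order. C1-C9 drops to a single bond, as does C6-C8, while C9-C6 rises to a double bond. C5-C7, a triple bond in the alkyne, is a double bond in the product.

The pyrone is a six-membered ring of five carbon atoms and one oxygen atom. Its ring oxygen is bonded to C8 and to the carbonyl carbon of the lactone. C1 is bonded to that carbonyl carbon and bears one hydrogen. C8 bears the phenyl group, and C6 and C9, which link C8 to C1, bear one hydrogen each. The reacting ends of the pyrone, C1 and C8, therefore stand across the ring from each other. The two ends of the alkyne differ: C5 is the terminal carbon and bears one hydrogen, and C7 bears the acetyl group. As drawn, C7 bonds to the phenyl-bearing C8, and C5 bonds to C1.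

The product is new as a bicycle. C1 and C8 are its bridgeheads, linked by three two-atom bridges: C5-C7, C9-C6 and the lactone unit of carbonyl carbon and ring oxygen. C8 now bears four non-hydrogen substituents, and C1 and C8 are both drawn as stereocentres.

The geometries come from B3LYP-D3(BJ)/def2-SVP; the barriers, electronic energies in the gas phase, count from the separated molecules. The barrier of this step: 11.1 kcal/mol at B3LYP-D3(BJ)/def2-SVP; 14.6 kcal/mol at B3LYP-D3(BJ)/def2-TZVP; the move, +3.5 kcal/mol. For that change the class's median is +3.7 kcal/mol over 77 steps computed alike; eight of ten lie between +3.1 kcal/mol and +4.6 kcal/mol; this step lies inside that span. A next step of this class computed alike: its barrier at B3LYP-D3(BJ)/def2-SVP plus the class's median, give or take 0.9 kcal/mol, is what to expect at B3LYP-D3(BJ)/def2-TZVP: it held in eight of ten or more of these steps. For this step too the sum came within the allowance: 14.8 kcal/mol, 0.2 kcal/mol from its barrier at B3LYP-D3(BJ)/def2-TZVP; with nothing added the two barriers lie 3.5 kcal/mol apart; this step is one of the 77 steps counted.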